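One bond has to be made and one has to be broken in `C/[N:8]=[N+:6](/[NH-:1])[C:4](C)=O>>C/[N:8]=[N:6]/[NH:1][C:4](C)=O`. A carbon-nitrogen bond forms and a carbon-nitrogen bond breaks: this step and the other members of its class, steps that start from one molecule, taken from two public data sets and computed anew, share this pattern of bonds. Of a structure only the changing bonds, and which of them have an atom in common, decide on membership; 9 non-hydrogen atoms is the largest member's size.

N1-C4 is the bond to be made, and C4-N6 is the bond to be broken; C4 is the atom they have in common. The reactant is one open-chain molecule with three nitrogens in a row, N8, N6 and N1, with N6 in the middle. N8 carries a methyl group and is double-bonded to N6. N6 bears the formal positive charge and has three neighbours: N8, N1 and C4. N1 stands at the end of the chain, carries one hydrogen and bears the formal negative charge. C4 is the carbonyl carbon of an acetyl group: it holds the carbonyl oxygen and a methyl group, and its third bond goes to N6. N1 and C4 are both attached to N6, which places the two atoms that have to join one atom apart. The new bond N1-C4 makes N1 the nitrogen of an amide, with its one hydrogen, and N6, now neutral like N1, has two neighbours, N8 and N1.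

One level throughout, B3LYP-D3(BJ)/def2-SVP, gas phase, geometries and harmonic frequencies included; in this class one molecule passes through the saddle point; each barrier is taken from the minimum at the reactant end of the path. No vibration is ever at rest; what all of them keep at absolute zero is the zero-point energy, and its change enters the barrier. -1.4 kcal/mol: that is the correction of this step, whose barrier is 20.6 kcal/mol in electronic energy and 19.2 kcal/mol with zero-point energy. In the 49 steps counted for this class the median correction is -2.2 kcal/mol, four in five from -3.1 kcal/mol to -1.4 kcal/mol; this step's correction lies at the upper end of that range. To estimate a further step of this class, take 2.2 kcal/mol off its electronic barrier and expect to be within 0.9 kcal/mol, as for at least four in five counted steps. What the median correction gives here, 18.4 kcal/mol, misses the computed 19.2 kcal/mol by 0.8 kcal/mol: inside the margin.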